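In the reaction as drawn, `C[Si:4](C)(C)[N:9]1C[C@H](C(F)F)[C:3]1=[O:8]>>C[Si:4](C)(C)[O:8][C:3]1=[N:9]C[C@@H]1C(F)F`, a trimethylsilyl group sits on the ring nitrogen N9, and the neighbouring ring carbon C3 carries O8 as a carbonyl oxygen. The step drawn here, read from left to right, is a 1,3-shift of a silyl group from nitrogen to oxygen.

The reactant `C[Si:4](C)(C)[N:9]1C[C@H](C(F)F)[C:3]1=[O:8]` is a four-membered lactam. Its ring runs from N9 through a methylene carbon and a methine carbon to C3, and C3 closes it back onto N9. N9 has three single bonds: one to Si4, one to C3 and one to the methylene carbon. C3 is bonded to N9, to the methine carbon and, by a double bond, to O8. Si4 bears three methyl groups besides N9. The methine carbon stands directly next to C3 and bears one hydrogen and a difluoromethyl group.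

Four bonds change between these atoms. Si4-O8 forms and Si4-N9 breaks. N9-C3 rises to a double bond, and C3-O8 drops to a single bond. The three methyl groups stay on silicon, and the methylene carbon, the methine carbon and the difluoromethyl group have no bond among those that change. The configuration drawn at the methine carbon is the same on both sides of the arrow.

The product `C[Si:4](C)(C)[O:8][C:3]1=[N:9]C[C@@H]1C(F)F` has a four-membered ring with a carbon-nitrogen double bond in it, an azetine. What is new in it is the silyloxy group on C3, with Si4 now bonded to O8, and a bare N9 that bears no silicon.

On geometries from B3LYP-D3(BJ)/def2-SVP throughout: electronic energies in the gas phase, with barriers from the reactant at its lowest located minimum. At M06-2X/def2-TZVP this step's barrier is 37.7 kcal/mol, at ωB97M-V/def2-TZVP 36.1 kcal/mol: a move by -1.6 kcal/mol. In its class, 92 steps computed alike, the same change comes to -1.3 kcal/mol in the median and to between -1.7 kcal/mol and -0.8 kcal/mol in eight of ten: this step lies inside that span. In eight of ten or more of these steps the class's median, added to the barrier at M06-2X/def2-TZVP, gave the barrier at ωB97M-V/def2-TZVP to within 0.5 kcal/mol: on a next step of the class computed alike allow for that much. For this step too the sum came within the allowance: 36.4 kcal/mol, 0.3 kcal/mol from its barrier at ωB97M-V/def2-TZVP; with nothing added the two barriers lie 1.6 kcal/mol apart; this step is itself among the 92 steps counted.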